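`Cl[C:10]([CH:2]=[C:5]=[O:7])=[O:6].Cl[C:8]#[CH:4]>>Cl[c:10]1[cH:2][c:5](=[O:7])[cH:4][c:8](Cl)[o:6]1`

`Cl[C:10]([CH:2]=[C:5]=[O:7])=[O:6].C[Si](C)(C)[C:8]#[CH:4]>>C[Si](C)(C)[c:8]1[o:6][c:10](Cl)[cH:2][c:5](=[O:7])[cH:4]1`

One class holds both reactions shown: taken from left to right as drawn, either one is a [4+2] cycloaddition of an alpha-oxoketene with an alkyne to a 4H-pyran-4-one.

The chloro member and the trimethylsilyl member share one alpha-oxoketene on the left-hand side: C10 bears a chlorine atom and the doubly bonded oxygen O6, and C2 links C10 to C5, which carries O7. Beside it stands an alkyne with the triple bond C8-C4 and a hydrogen on C4. The right-hand side of each member is one molecule with a six-membered ring. O6, C10, C2, C5, C4 and C8 make up that ring. The right-hand side has two new single bonds that the left-hand side lacks, O6-C8 and C5-C4. O6-C10 drops to a single bond, C2-C5 drops to a single bond, C8-C4 drops to a double bond, and C10-C2 rises to a double bond. No bond between two atoms is gone altogether. The one group changed is that on C8: a chlorine atom in the chloro member, a trimethylsilyl group attached through silicon in the trimethylsilyl member. On the left-hand side this group sits on the alkyne carbon C8, an atom whose bonds change; on the right-hand side it sits on the same atom, now a ring carbon between O6 and C4.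

The four numbers rest on the structures optimised at B3LYP-D3(BJ)/def2-SVP, on which the harmonic frequencies are computed at the same level; one definition serves both members: right-hand side less left-hand side, taken between the separate, relaxed molecules of the two sides; reaction energies are ranked with their signs, the more negative being the lower, and not ranked at 1.0 kcal/mol or less apart; the reaction energies compared come from the single level B3LYP-D3(BJ)/def2-SVP, for the gas phase; each free energy is that of ideal gases at 1 atm and 298.15 K; where two molecules become one, the free motion of two is traded for vibration in one, and the entropy so lost puts the reaction energy in free energy above the electronic one.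

In electronic energy, -54.4 kcal/mol is computed as the reaction energy of the chloro member, -44.6 kcal/mol as that of the trimethylsilyl member: the chloro member is lower in reaction energy by 9.8 kcal/mol.

Taken in free energy, the reaction energy is -36.9 kcal/mol in the chloro member's case and -26.7 kcal/mol in the trimethylsilyl member's: a difference of 10.2 kcal/mol, and the chloro member lies lower.

Run the trimethylsilyl member's reaction forwards and the chloro member's backwards, on paper: the energy of that exchange is the trimethylsilyl member's reaction energy less the chloro member's.

As the kind of energy changes, the chloro member's reaction energy shifts by +17.5 kcal/mol, the trimethylsilyl member's by +17.9 kcal/mol; the difference was +9.8 kcal/mol and becomes +10.2 kcal/mol: a change of 0.4 kcal/mol.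

Within the class (333 counted pairs from 229 reactions), this change of the kind of energy shifts a reaction energy by 18.8 kcal/mol and the difference within a pair by 0.5 kcal/mol, median sizes; in eight pairs out of ten the difference changes by at most 1.1 kcal/mol; of 217 pairs with a lower member in electronic energy, that member is still the lower in free energy in 201, the other one in none, and the call is too close in 16; this pair was itself counted.

Given a further pair from this class, the difference in electronic energy is kept as the estimate in free energy, with 1.1 kcal/mol either way covering eight cases out of ten; the lower member stays the lower in 201 of 217 pairs that can be ranked; one reaction energy alone shifts by 18.8 kcal/mol in the median, at least double the 0.5 kcal/mol of a difference; the 1.1 kcal/mol reflects how the differences scatter, not how accurate the harmonic treatment is.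

The rule, applied to this pair, misses by 0.4 kcal/mol, within the 1.1 kcal/mol allowed; the ranking is the same both times: the chloro member lies lower in electronic energy and in free energy.

How often such an estimate holds was counted on some computed cases of the class; for further cases it may hold less often.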